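I start from the drawing the forecaster saw: `CC[C@@:2]1(c2ccccc2F)[CH2:3][C:8](=O)[O:5]1>>CC[C:2](c1ccccc1F)=[CH2:3].O=[C:8]=[O:5]`. As drawn, from left to right, this step is a loss of carbon dioxide from a beta-lactone ([2+2] cycloreversion to an alkene). The forecaster thought of a four-membered lactone opening across two bonds at once.

I read the ring before going on. C2, C3, C8 and O5 close a four-membered ring. C8 carries the carbonyl oxygen. C2 is quaternary: it bears the ethyl group, the aryl ring with its ortho fluorine, C3 and O5. C3 is a plain methylene. Two bonds break: C3-C8 and C2-O5. C3-C2 rises to a double bond. O5-C8 rises to a double bond. So the alkene forms on one side and carbon dioxide on the other.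

The forecaster reasoned that a symmetric opening of such a ring would be orbital-forbidden. It reasoned that the weaker bond C2-O5 should stretch ahead of C3-C8. The forecaster expected a partial positive charge on C2 and a partial carboxylate on O5 and C8. It thought the substituents on C2 would decide how comfortable that charge should be. The forecaster reasoned that the aryl ring and the ethyl group should both donate into that centre. It expected the ortho fluorine to blunt the benzylic support slightly. The forecaster judged that tertiary benzylic character should bring the barrier below that of an unsubstituted four-membered lactone.

At the saddle point the forecaster pictured C2-O5 as long and essentially broken. It expected C3-C8 to have only begun to stretch. The forecaster reasoned that C3-C8 should break late as carbon dioxide departs. It reasoned that one bond largely gone and one largely intact should place the transition state midway along the path. The forecaster judged that position central.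

Time to leave the drawing. What follows is electronic energy at ωB97X-D/def2-TZVP on geometries from B3LYP-D3(BJ)/def2-SVP in the gas phase wherever nothing else is named, with each barrier counted from the minimum at the reactant end of the path. How high is the climb? With the saddle point and the minima on both sides kept as optimised at B3LYP-D3(BJ)/def2-SVP, the barrier in electronic energy above the minimum at the reactant end of the path in the gas phase comes to 34.1 kcal/mol at B3LYP-D3(BJ)/def2-SVP, 30.0 kcal/mol at B3LYP-D3(BJ)/def2-TZVP, 40.0 kcal/mol at M06-2X/6-311+G(d,p), 40.2 kcal/mol at M06-2X/def2-TZVP and 38.1 kcal/mol at ωB97X-D/def2-TZVP. The blind forecast of 36.0 kcal/mol for the barrier in electronic energy above the minimum at the reactant end of the path at ωB97X-D/def2-TZVP//B3LYP-D3(BJ)/def2-SVP in the gas phase was 2.1 kcal/mol too low.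

Past the top, the path ends with a reaction energy of -10.6 kcal/mol in electronic energy between the minima at the two ends of the path at ωB97X-D/def2-TZVP//B3LYP-D3(BJ)/def2-SVP in the gas phase.

I go back to the top of the climb. It is a saddle point with a single imaginary frequency of 702i cm-1. The path runs in one stage. C3-C8 makes up 67% of the stretching of the two breaking bonds in the imaginary mode, and C2-O5 makes up 33% of the stretching of the two breaking bonds in the imaginary mode.

I take the two breaking bonds one at a time. Here is the carbon-carbon bond of the ring. I start with C3-C8 measuring 1.52 Å at the reactant end of the path. Then comes C3-C8 measuring 1.72 Å at the transition state. The forecast of 1.82 Å for C3-C8 was 0.10 Å too long, which counts as a hit.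

Now the carbon-oxygen bond of the ring. I start again with C2-O5 measuring 1.48 Å at the reactant end of the path. Then comes C2-O5 measuring 2.23 Å at the transition state. The forecast of 2.20 Å for C2-O5 was 0.03 Å too short, which counts as a hit.

Lengths are done, and I want a second measure. Bond orders are Wiberg bond orders in the IAO basis and charges are IAO charges, at B3LYP-D3(BJ)/def2-SVP. For the two breaking bonds I read C3-C8 with a bond order of 0.63 at the transition state and C2-O5 with a bond order of 0.15. The remaining two ring bonds carry C3-C2 with a bond order of 1.21 and O5-C8 with a bond order of 1.47. I turn those values into progress. C3-C8 has made 33% of its change in bond order, and C2-O5 has made 82% of its change in bond order. On average the two breaking bonds stand at 58% of their change in bond order, with a synchronicity of 0.58 at the transition state. Along the path C3-C8 lags behind C2-O5.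

One question stays open: the place of the saddle point along the path. The blind forecast that the transition state would be central holds: the saddle point is central.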